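`Cl[C:2]#[N+:6][N-:4]c1ccccc1.COC(=O)OC[C:7]#[CH:5]>>COC(=O)OC[c:7]1[n:4](-c2ccccc2)[n:6][c:2](Cl)[cH:5]1`

`Cl[C:2]#[N+:6][N-:4]c1ccccc1.c1coc(C[C:7]#[CH:5])n1>>Cl[c:2]1[n:6][n:4](-c2ccccc2)[c:7](Cc2ncco2)[cH:5]1`

Taken from left to right as drawn, the one reaction is a 1,3-dipolar cycloaddition of a nitrile imine to an alkyne and so is the other.

The single change between the two structures lies in the alkyne: the methoxycarbonyloxy member carries a methoxycarbonyloxy group on the methylene carbon of its alkyne, and the oxazol-2-yl member carries an oxazol-2-yl group on that carbon. On the left-hand side of each reaction stand two molecules. One serves both members: the nitrile imine, a chain of C2, N6 and N4 with chlorine on C2, a phenyl ring on N4, a formal positive charge on N6 and a formal negative charge on N4. The other is a terminal alkyne, with hydrogen on C5 and the methylene carbon on C7. On the right-hand side of each reaction stands one molecule, a pyrazole whose ring consists of C2, C5, C7, N4 and N6. The new bonds are C2-C5 and N4-C7, and they close this ring. No bond between labelled atoms is drawn as broken: the triple bonds C2-N6 and C5-C7 stand on the right-hand side as bonds of the ring, and the formal charges are gone. On both sides the changed group is attached to the methylene carbon, and that carbon is attached to C7, which places one carbon between the group and an atom whose bonds change. The methoxycarbonyloxy group is joined to the methylene carbon through an oxygen, the oxazol-2-yl group through the ring carbon between its oxygen and its nitrogen.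

The same structures, optimised at B3LYP-D3(BJ)/def2-SVP, are used for both kinds of energy, and the harmonic frequencies come from that level; the reaction energies compared come from the single level B3LYP-D3(BJ)/def2-SVP, for the gas phase; right-hand side less left-hand side, taken between the separate, relaxed molecules of the two sides: that is either member's reaction energy; which member has the lower, that is the more negative, reaction energy is said only for differences above 1.0 kcal/mol; each free energy is that of ideal gases at 1 atm and 298.15 K; where two molecules become one, the free motion of two is traded for vibration in one, and the entropy so lost puts the reaction energy in free energy above the electronic one. The reaction energies in electronic energy are -117.0 kcal/mol (the methoxycarbonyloxy member) and -115.5 kcal/mol (the oxazol-2-yl member), so that the methoxycarbonyloxy member lies 1.5 kcal/mol lower. In free energy, -96.5 kcal/mol is computed as the reaction energy of the methoxycarbonyloxy member, -95.1 kcal/mol as that of the oxazol-2-yl member; the two differ by 1.4 kcal/mol, with the methoxycarbonyloxy member the lower. The oxazol-2-yl member's reaction energy less the methoxycarbonyloxy member's equals the energy of an exchange on paper, in which the oxazol-2-yl member's reaction runs forwards and the methoxycarbonyloxy member's backwards. As the kind of energy changes, the methoxycarbonyloxy member's reaction energy shifts by +20.5 kcal/mol, the oxazol-2-yl member's by +20.4 kcal/mol; the difference between the two changes by 0.1 kcal/mol, from +1.5 kcal/mol to +1.4 kcal/mol. From 136 reactions of this class 114 pairs were formed and counted: signs aside, the median is 19.5 kcal/mol for a reaction energy's shift and 0.4 kcal/mol for a difference's change, and 1.0 kcal/mol bounds the change in eight pairs out of ten; for the 87 pairs that can be ranked in electronic energy, the ranking in free energy is the same in 83, reversed in 1 and too close to call in 3; that count includes this pair. Given a further pair from this class, take the difference in free energy to be its value in electronic energy: within 1.0 kcal/mol of that value eight times out of ten; in 83 of the 87 ranked pairs the lower member stays the same; single reaction energies are shifted at least twice as much, 19.5 kcal/mol against 0.4 kcal/mol in the median; the counts compare one setting with the other and give no verdict on the harmonic treatment. This pair's own difference changes by 0.1 kcal/mol between the two settings, within the rule's 1.0 kcal/mol; the methoxycarbonyloxy member stays the lower member, in electronic energy and in free energy.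

How often such an estimate holds was counted on some computed cases of the class; for further cases it may hold less often.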